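Bonds to make and break in `C[Si](C)(C)[C@@H:3]1[CH:1]=[N:2][CH2:5]1>>C[Si](C)(C)/[CH:3]=[CH:1]\[N:2]=[CH2:5]`: C3-C5 breaks, C3-C1 rises to a double bond, N2-C5 rises to a double bond, and C1-N2 drops to a single bond. Note to self: no bond forms between atoms that were apart, so this is purely a ring opening.

Now the reactant, atom by atom. The ring has four atoms: C3, C1, N2 and C5, in that order around it. C3 carries the trimethylsilyl group and one hydrogen, and it is the stereocentre of the reactant. C1 carries one hydrogen and is double-bonded to N2. N2 carries no hydrogen. C5 is a methylene carbon, bonded to N2 and to C3. C3-C5 is the bond between the two saturated ring carbons.

Cut that bond and the ring becomes a chain running C3, C1, N2, C5, with the silicon on C3 at one end and the methylene at the other. The hydrogens stay where they are: one on C3, one on C1, two on C5. Nothing migrates.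

Electron bookkeeping: two pairs are in play, the pair of the C3-C5 bond and the pi pair of the carbon-nitrogen double bond in the ring. In the product they sit as the pi pairs of two double bonds, one at each end of the chain, with C1-N2 the single bond between them. One double bond goes in and two come out. The stereocentre is gone in the product, where C3 is a doubly bonded carbon. As drawn, the trimethylsilyl group on C3 and N2 on C1 stand cis across the carbon-carbon double bond.

How high is the barrier to this opening?

Energies are electronic, at B3LYP-D3(BJ)/def2-SVP; the barrier is counted from the minimum at the reactant end of the path; each number in a solvent rests on single points at the gas-phase geometries and is set against the gas phase; 0.5 kcal/mol or less counts as about the same. The calculation finds a barrier of 30.4 kcal/mol in the gas phase. In the conductor-like model acetonitrile raises the barrier by 1.0 kcal/mol and toluene raises it by 0.5 kcal/mol: the second counts as about the same as in the gas phase. In SMD acetonitrile raises the barrier by 1.7 kcal/mol and toluene raises it by 1.1 kcal/mol. Between the conductor-like model and SMD the barrier differs most for acetonitrile: by 0.7 kcal/mol, SMD's being the higher. The charges are IAO charges. The labelled atoms are the ring atoms of the reactant as drawn, C1, N2, C3 and C5: at them C3-C5 breaks, C3-C1 rises to a double bond, N2-C5 rises to a double bond, and C1-N2 drops to a single bond. At the transition state the labelled atoms bear about as much charge, signs aside, as at the reactant end of the path. Of every 100 steps computed alike whose labelled atoms bear about as much charge, signs aside, at the transition state, acetonitrile in the conductor-like model lowers the barrier in 51, leaves it about the same in 33 and raises it in 16: this step is one of the 16 with the higher barrier; in SMD acetonitrile raises this step's barrier.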